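In the reaction `COC[CH2:3][CH2:1][S@:8](C)=[O:6]>>COC[CH:3]=[CH2:1].C[S:8][OH:6]`, the sulfur S8 of the reactant `COC[CH2:3][CH2:1][S@:8](C)=[O:6]` carries three groups as drawn: a methyl group, the oxygen O6 and the methylene carbon C1. Next to C1 stands C3, another methylene carbon, and C3 bears the methoxymethyl group. As drawn, from left to right, this step is a sulfoxide syn elimination.

The reactant is an open-chain sulfoxide, in which three methylene carbons in a row link the methoxy oxygen to S8. Neither the reactant nor the products hold a ring, and all three species are drawn without formal charges. The sulfur of the reactant is drawn with a defined configuration. Besides C3 and S8, the carbon C1 carries two hydrogens. Besides C1 and the methoxymethyl group, the carbon C3 also carries two hydrogens, and one of this pair is H3. Five named atoms take part in the change: H3, O6, S8, C1 and C3. One molecule goes in and two come out.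

The hydrogen H3 moves from C3 to O6, so H3-O6 forms and H3-C3 breaks. In the same step C1-S8 breaks, which parts the carbon chain from the sulfur. C3-C1 rises to a double bond. The count is therefore one bond formed and two bonds broken, with a third bond gaining in order. The drawing also gives the link between sulfur and oxygen a double bond on the left and a single bond on the right.

One product, `[CH2:1]=[CH:3]COC`, is allyl methyl ether. In it C1 is a terminal methylene end, and C3 carries one hydrogen and the methoxymethyl group. The other product, `C[S:8][OH:6]`, is methanesulfenic acid. In it S8 has two neighbours, the methyl group and O6, and O6 bears the former H3. The methoxy group and the methyl group on sulfur stand outside the labelled bonds and are drawn alike on both sides of the reaction.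

A bond's progress is the share made of its change in Wiberg bond order from end to end of the path; the energies, electronic, in the gas phase, at B3LYP-D3(BJ)/def2-SVP, count from the minimum at the reactant end of the path. This step's barrier is 20.7 kcal/mol and its reaction energy +1.6 kcal/mol. The saddle point has H3-O6 at 1.27 Å (bond order 0.42), H3-C3 at 1.34 Å (bond order 0.46) and C1-S8 at 2.41 Å (bond order 0.42). At the saddle point the three forming and breaking bonds have come 51% of their way on the mean; its class, 65 steps computed alike, has a median of 50%, with eight of ten from 49% to 52%: this step lies at the upper edge of that span, within a point of its end. Of these steps the half with a reaction energy of +1.2 kcal/mol or under has its saddle points at a median of 50%, the other half at 51%: within a point of each other: in this class the two halves do not part; this step is of the half with the higher reaction energies. Taken class by class, 154 classes computed alike: the classes' saddle points lie at a median of 26% in the third with the most downhill median reaction energies (-108.0 kcal/mol to -35.0 kcal/mol), 39% in the middle third, 51% in the third at the uphill end (-10.0 kcal/mol to +38.3 kcal/mol); this step's class, at +1.2 kcal/mol, belongs to the last third; for related steps textbooks know this direction, the more downhill the earlier the saddle point, as the Hammond postulate. In this step's class the bonds have come within 2 points of the class's median in eight of ten or more of the steps: so much to allow for on a next step of the class. Oxidised sulfur needs a larger basis than def2-SVP. With the geometries unchanged, a better level, ωB97M-V/def2-TZVP, gives this step a barrier of 32.6 kcal/mol and a reaction energy of +10.7 kcal/mol. At ωB97M-V/def2-TZVP the median reaction energy for this step's class would be about +10 kcal/mol in place of +1.2 kcal/mol.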